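`[CH:3]#[N+:8][NH-:6].CS(=O)(=O)[C:4]#[N:7]`

To make C3-N7 and N6-C4, the two bonds this step needs, start from the drawing you have in front of you: `[CH:3]#[N+:8][NH-:6].CS(=O)(=O)[C:4]#[N:7]>>CS(=O)(=O)[c:4]1[nH:6][n:8][cH:3][n:7]1`. The step drawn here, read from left to right, is a 1,3-dipolar cycloaddition of a nitrile imine to a nitrile.

What are you looking at on the left? The nitrile imine is `[CH:3]#[N+:8][NH-:6]`: C3 carries one hydrogen and a triple bond to N8, N8 carries the formal plus charge, and N6, bonded to N8, carries one hydrogen and the formal minus charge. The nitrile is `CS(=O)(=O)[C:4]#[N:7]`, methanesulfonyl cyanide: C4 is bonded to the sulfur of the methylsulfonyl group and triply bonded to N7.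

And on the right? You find `CS(=O)(=O)[c:4]1[nH:6][n:8][cH:3][n:7]1`, a triazole with a five-membered ring. The new C3-N7 bond ties the carbon end of the nitrile imine to the nitrile nitrogen, and the new N6-C4 bond ties its nitrogen end to the nitrile carbon.

What is gone? The triple bonds C3-N8 and N7-C4: each pair of atoms stays joined as a ring bond. The formal charges on N6 and N8 are gone as well.

A reaction energy is the difference between the separate, relaxed molecules of the two sides; one set of geometries, optimised at B3LYP-D3(BJ)/def2-SVP, serves both levels; all energies are electronic energies in the gas phase. For this step the calculation gives a reaction energy of -88.4 kcal/mol at B3LYP/def2-SVP and of -93.2 kcal/mol at B3LYP-D3(BJ)/def2-SVP: a shift of -4.8 kcal/mol. Among the 63 steps counted for this class, the median shift is -6.2 kcal/mol and eight of ten fall between -7.2 kcal/mol and -4.5 kcal/mol; among those counted, this step lies inside that span. For a further step in this class, its reaction energy at B3LYP/def2-SVP less 6.2 kcal/mol stands for the one at B3LYP-D3(BJ)/def2-SVP, allowing 1.7 kcal/mol (how far the span above reaches from its median); such a margin covers the move from one level to the other and says nothing of the error left at the second. Applied to this step, the rule turns -88.4 kcal/mol into -94.6 kcal/mol (less 6.2 kcal/mol); the calculation at B3LYP-D3(BJ)/def2-SVP has -93.2 kcal/mol; 1.4 kcal/mol apart, inside the margin.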